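In `c1ccc([C@@H:2]2[CH:5]=[CH:9][S:8]2)nc1>>c1ccc(/[CH:2]=[CH:5]/[CH:9]=[S:8])nc1`, the bond that has to break is S8-C2. Nothing new is joined, as every pair of atoms bonded in the product is already bonded in the ring. C2, C5, C9 and S8 make up a ring of four atoms as drawn, with the pyridine ring attached at C2, which also carries one hydrogen. The double bond of the ring lies between C5 and C9. With S8-C2 gone, the drawn product needs its double bonds elsewhere: C9-C5 drops to a single bond, S8-C9 rises to a double bond and C5-C2 rises to a double bond. The pyridine ring stays untouched on both sides of the arrow.

As drawn, from left to right, this step is a four-electron ring opening of a 2H-thiete.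

A synthetic chemist wants two figures from this: one for the barrier and one for the energy of the whole change. How high is the barrier? How much does that figure change when the level of theory is swapped? What happens to the reaction energy under the same swap?

The saddle point and the minima on both sides were optimised at B3LYP-D3(BJ)/def2-SVP, and the other two levels are single points on those structures. What follows is electronic energy at B3LYP-D3(BJ)/def2-SVP in the gas phase, with each barrier counted from the reactant at its lowest located minimum, wherever nothing else is named.

Take the shifts before the barriers, one single point at a time. Set against B3LYP-D3(BJ)/def2-SVP, PBE0-D3(BJ)/def2-TZVP//B3LYP-D3(BJ)/def2-SVP raises the barrier, counted from the reactant at its lowest located minimum, by 4.5 kcal/mol; both barriers are in electronic energy in the gas phase. On to the second single point. Set against B3LYP-D3(BJ)/def2-SVP, ωB97M-V/def2-TZVP//B3LYP-D3(BJ)/def2-SVP raises the barrier, counted from the reactant at its lowest located minimum, by 7.4 kcal/mol; both barriers are in electronic energy in the gas phase.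

Now the barriers themselves, starting from the level of the geometry. For opening the ring, the calculation arrives at a barrier that comes to 17.4 kcal/mol in electronic energy above the reactant at its lowest located minimum at B3LYP-D3(BJ)/def2-SVP in the gas phase. The first single point brings a barrier that comes to 21.9 kcal/mol in electronic energy above the reactant at its lowest located minimum at PBE0-D3(BJ)/def2-TZVP//B3LYP-D3(BJ)/def2-SVP in the gas phase. The second single point brings a barrier that comes to 24.8 kcal/mol in electronic energy above the reactant at its lowest located minimum at ωB97M-V/def2-TZVP//B3LYP-D3(BJ)/def2-SVP in the gas phase.

That leaves the far end of the path, the open chain `S=C/C=C/c1ccccn1` set against the ring `C1=C[C@@H](c2ccccn2)S1`. For this change, the computed figure is a reaction energy of -14.3 kcal/mol in electronic energy between the reactant and the product, each at its lowest located minimum at B3LYP-D3(BJ)/def2-SVP in the gas phase. Next comes a reaction energy of -7.8 kcal/mol in electronic energy between the reactant and the product, each at its lowest located minimum at PBE0-D3(BJ)/def2-TZVP//B3LYP-D3(BJ)/def2-SVP in the gas phase. The last entry is a reaction energy of -6.6 kcal/mol in electronic energy between the reactant and the product, each at its lowest located minimum at ωB97M-V/def2-TZVP//B3LYP-D3(BJ)/def2-SVP in the gas phase.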